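Question: for the addition of `C=O` to `NN=C=O` giving `NN(C=O)C=O`, describe the course of the reaction along its path, locate the transition state, and state the height of the barrier.

Start with the groups around the reacting atoms, using the labelled reaction `O=[CH2:4].N[N:1]=[C:6]=O>>N[N:1]([CH:6]=O)[CH:4]=O`. C4 is the carbonyl carbon of the aldehyde; it carries a doubly bonded oxygen and two hydrogens, and H4 is one of them. In the other partner, N1 carries an amino group on one side and is doubly bonded to C6 on the other. C6 in turn is doubly bonded to a terminal oxygen, so it is the central atom of a cumulated chain of nitrogen, carbon and oxygen. In the product N1 holds three substituents: the amino group and two formyl groups, one built on C4 and one built on C6.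

Comparing the two sides gives the list of changes. N1-C4 forms. C6-H4 forms. C4-H4 breaks. N1-C6 drops to a single bond. The atoms N1, C4, H4 and C6 are linked in a closed loop by these bonds, so the reacting atoms make up a ring of four atoms at the transition state. The aldehyde is thus split at one of its bonds to hydrogen, and its two fragments end up on neighbouring atoms of the other partner.

Three questions are open. Does the hydrogen move in the same stage as the nitrogen attaches to C4, or are there separate stages? Where on the path does the transition state lie? How high is the barrier?

Two conventions are needed for the walk along the path: bond orders are Wiberg bond orders in the IAO basis and charges are IAO charges, and what follows is electronic energy at B3LYP-D3(BJ)/def2-SVP in the gas phase wherever nothing else is named, with each barrier counted from the complex of the two partners.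

Look at the reactant end, and there at the distance between the nitrogen and the aldehyde carbon and at the bond that still holds the hydrogen: 2% into the stretch of the path in which the bonds change, the electronic energy at B3LYP-D3(BJ)/def2-SVP in the gas phase stands at 18.3 kcal/mol above the complex of the two partners; C6-H4 is 2.28 Å long (bond order 0.01), N1-C4 is 2.14 Å long (0.15), C4-H4 is 1.12 Å long (0.89).

The next thing to settle is the number of stages, and the calculation finds that the path has a single stage. As for the sequence of the two new bonds, along the path N1-C4 and C6-H4 change together. For the hydrogen, which leaves one carbon and arrives at the other, along the path C4-H4 and C6-H4 change together.

Now the location of the top. According to the calculation, the transition state comes at 29% of the stretch of the path in which the bonds change, and judged by how far the bond changes have come, the transition state is early.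

At that top the calculation gives a 41.2 kcal/mol barrier in electronic energy above the complex of the two partners at B3LYP-D3(BJ)/def2-SVP in the gas phase. A second energy evaluation on the same geometry gives a 44.2 kcal/mol barrier in electronic energy above the complex of the two partners at ωB97M-V/def2-TZVP//B3LYP-D3(BJ)/def2-SVP in the gas phase.

What remains is the product end, where the points of interest are the two formyl groups on the nitrogen and the distance of the hydrogen from its former carbon: 99% into the stretch of the path in which the bonds change, the electronic energy at B3LYP-D3(BJ)/def2-SVP in the gas phase stands at -11.3 kcal/mol above the complex of the two partners; C6-H4 is 1.12 Å long (bond order 0.89), N1-C4 is 1.44 Å long (0.95), C4-H4 is 2.49 Å long (0.00).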